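Start with the reactant as drawn, `C[C:7]([O:8][C@@H:9](C1CCC1)[CH:2]=[CH2:3])=[CH2:5]`. O8 links two pieces. On one side is C7, which carries a methyl group and a double bond to the terminal methylene C5. On the other side is C9, a stereocentre that carries a cyclobutyl ring, a hydrogen and the vinyl group C2-C3. The atoms C5, C7, O8, C9, C2 and C3 make an unbroken chain with a double bond at each end and the oxygen in the middle.

The product is `C[C:7](=[O:8])[CH2:5][CH2:3]/[CH:2]=[CH:9]\C1CCC1`. Comparing the two drawings gives the bookkeeping. C5-C3 forms. O8-C9 breaks. C7-O8 rises to a double bond, giving the methyl ketone, and C9-C2 rises to a double bond that now bears the cyclobutyl ring. C5-C7 drops to a single bond, and C2-C3 drops to a single bond. At the saddle point the reacting atoms form a ring of six atoms, and the calculation finds it in the boat shape. The whole change is `C[C:7]([O:8][C@@H:9](C1CCC1)[CH:2]=[CH2:3])=[CH2:5]>>C[C:7](=[O:8])[CH2:5][CH2:3]/[CH:2]=[CH:9]\C1CCC1`.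

The saddle point and the minima on both sides were optimised at B3LYP-D3(BJ)/def2-SVP; every other level here is a single point on those structures. Two questions are open for anyone who wants to quote a barrier for this step. How much does the number depend on the level named beside it? And does the reaction energy depend on it too?

A word on conventions comes before any energy: what follows is electronic energy at B3LYP-D3(BJ)/def2-SVP in the gas phase wherever nothing else is named, with each barrier counted from the reactant at its lowest located minimum.

The shifts are taken with the geometry's own level as the reference. Set against B3LYP-D3(BJ)/def2-SVP, B3LYP-D3(BJ)/def2-TZVP//B3LYP-D3(BJ)/def2-SVP lowers the barrier, counted from the reactant at its lowest located minimum, by 1.2 kcal/mol, both in electronic energy in the gas phase. Next in line, set against B3LYP-D3(BJ)/def2-SVP, PBE0-D3(BJ)/def2-TZVP//B3LYP-D3(BJ)/def2-SVP raises the barrier, counted from the reactant at its lowest located minimum, by 2.2 kcal/mol, both in electronic energy in the gas phase. Then, set against B3LYP-D3(BJ)/def2-SVP, ωB97X-D/def2-TZVP//B3LYP-D3(BJ)/def2-SVP raises the barrier, counted from the reactant at its lowest located minimum, by 6.4 kcal/mol, both in electronic energy in the gas phase. For the fourth level, set against B3LYP-D3(BJ)/def2-SVP, M06-2X/6-31G(d)//B3LYP-D3(BJ)/def2-SVP raises the barrier, counted from the reactant at its lowest located minimum, by 7.9 kcal/mol, both in electronic energy in the gas phase. Finally, set against B3LYP-D3(BJ)/def2-SVP, M06-2X/6-311+G(d,p)//B3LYP-D3(BJ)/def2-SVP raises the barrier, counted from the reactant at its lowest located minimum, by 7.0 kcal/mol, both in electronic energy in the gas phase.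

Now the reaction energies, beginning with the geometry's own level, where the computed value is a reaction energy of -20.4 kcal/mol in electronic energy between the separate, relaxed molecules of the two sides at B3LYP-D3(BJ)/def2-SVP in the gas phase. The single point next in the same order yields a reaction energy of -19.7 kcal/mol in electronic energy between the separate, relaxed molecules of the two sides at B3LYP-D3(BJ)/def2-TZVP//B3LYP-D3(BJ)/def2-SVP in the gas phase. After that comes a reaction energy of -21.0 kcal/mol in electronic energy between the separate, relaxed molecules of the two sides at PBE0-D3(BJ)/def2-TZVP//B3LYP-D3(BJ)/def2-SVP in the gas phase. The following entry is a reaction energy of -20.9 kcal/mol in electronic energy between the separate, relaxed molecules of the two sides at ωB97X-D/def2-TZVP//B3LYP-D3(BJ)/def2-SVP in the gas phase. The remaining two single points return a reaction energy of -18.8 kcal/mol in electronic energy between the separate, relaxed molecules of the two sides at M06-2X/6-31G(d)//B3LYP-D3(BJ)/def2-SVP in the gas phase and a reaction energy of -18.8 kcal/mol in electronic energy between the separate, relaxed molecules of the two sides at M06-2X/6-311+G(d,p)//B3LYP-D3(BJ)/def2-SVP in the gas phase.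

That leaves the barriers themselves for this boat saddle point: with the saddle point and the minima on both sides kept as optimised at B3LYP-D3(BJ)/def2-SVP, the barrier in electronic energy above the reactant at its lowest located minimum in the gas phase comes to 28.2 kcal/mol at B3LYP-D3(BJ)/def2-SVP, 27.0 kcal/mol at B3LYP-D3(BJ)/def2-TZVP, 35.2 kcal/mol at M06-2X/6-311+G(d,p), 36.1 kcal/mol at M06-2X/6-31G(d), 30.4 kcal/mol at PBE0-D3(BJ)/def2-TZVP and 34.6 kcal/mol at ωB97X-D/def2-TZVP.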